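`CO[C@:9]1(C(C)(C)C)[CH:5]=[CH:6][C:3]1=O`

What does replacing the tert-butyl group on C9 of a four-membered ring ketone by a 4-pyridyl group do to the opening of that ring?

Both reactions keep the same frame: a four-membered ring of C3, C6, C5 and C9, with a carbonyl oxygen on C3, a double bond between C5 and C6, and a methoxy group on C9. In both, this ring opens to a chain that ends in a ketene. The tert-butyl case reads `CO[C@:9]1(C(C)(C)C)[CH:5]=[CH:6][C:3]1=O>>CO/[C:9](C(C)(C)C)=[CH:5]/[CH:6]=[C:3]=O`. C3-C9 breaks, C3-C6 rises to a double bond, C5-C9 rises to a double bond, and C6-C5 drops to a single bond. The 4-pyridyl case undergoes the same four changes.

The one difference is the remaining substituent on C9. In `CO[C@:9]1(C(C)(C)C)[CH:5]=[CH:6][C:3]1=O` that atom bears a tert-butyl group, a carbon with three methyl groups. In `CO[C@@:9]1(c2ccncc2)[CH:5]=[CH:6][C:3]1=O` it bears a 4-pyridyl group, a six-membered ring with one nitrogen atom, attached at the carbon opposite that nitrogen. The changed group therefore stands directly on a reacting atom: C9 is where C3-C9 is lost and where C5-C9 gains double-bond character. What does this do to the barrier? What does each transition state look like? Where does each reaction end?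

Unless something else is named, an energy here is an electronic energy at ωB97M-V/def2-TZVP on geometries from B3LYP-D3(BJ)/def2-SVP in the gas phase, and a barrier is counted from the minimum at the reactant end of the path. On the barrier, going from the tert-butyl member to the 4-pyridyl member lowers the barrier in electronic energy above the minimum at the reactant end of the path at ωB97M-V/def2-TZVP//B3LYP-D3(BJ)/def2-SVP in the gas phase by 4.5 kcal/mol, from 29.5 kcal/mol to 25.0 kcal/mol.

Now the two transition states. By bond order is meant the Wiberg bond order in the IAO basis, by charge the IAO charge, at B3LYP-D3(BJ)/def2-SVP. Where on the path do they lie? The transition state is late in both members.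

The bond that breaks at the changed carbon is C3-C9. How much of its change in bond order has it made at the transition state, and what charge does C9 carry there? The two members are about the same in the share of its change in bond order that C3-C9 has made and the charge on C9, all at the transition state.

The other end of the breaking bond is C3, the carbonyl carbon. What charge does it carry in each member? The charge on C3 at the transition state of the tert-butyl member, 0.34 e, is more negative than that at the transition state of the 4-pyridyl member, 0.37 e.

With the ring gone, there remains the end of the step: how does the open chain with its ketene end stand against the ring in each member? The reaction energy in electronic energy between the minima at the two ends of the path at ωB97M-V/def2-TZVP//B3LYP-D3(BJ)/def2-SVP in the gas phase for the tert-butyl member, 1.1 kcal/mol, is higher than that for the 4-pyridyl member, -5.1 kcal/mol.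

How far does the effect on the barrier hang on the method? The calculation also yields a barrier for the tert-butyl member of 25.2 kcal/mol in electronic energy above the minimum at the reactant end of the path at B3LYP-D3(BJ)/def2-SVP in the gas phase, beside a barrier for the 4-pyridyl member of 19.8 kcal/mol in electronic energy above the minimum at the reactant end of the path at B3LYP-D3(BJ)/def2-SVP in the gas phase.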